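`[Pd+:1](<-[P:5](C)(c1ccccc1)C)([c:6]1c(N(C)C)ccc(N2C(=S)N(CC2=O)Cc2ccc(F)cc2C(F)(F)F)c1)<-[OH:3][B-:4](O)(O)[c:2]1ccc(F)cc1`

On both sides of the step, palladium Pd1 holds the aryl carbon C6, whose ring bears a dimethylamino group beside C6 and, further round, a thiohydantoin ring with a benzyl group carrying fluorine and trifluoromethyl substituents, and O3 bridges Pd1 and B4. The step is drawn here: `[Pd+:1](<-[P:5](C)(c1ccccc1)C)([c:6]1c(N(C)C)ccc(N2C(=S)N(CC2=O)Cc2ccc(F)cc2C(F)(F)F)c1)<-[OH:3][B-:4](O)(O)[c:2]1ccc(F)cc1>>[Pd:1](<-[P:5](C)(c1ccccc1)C)([c:6]1cc(N2C(CN(Cc3ccc(cc3C(F)(F)F)F)C2=S)=O)ccc1N(C)C)([c:2]1ccc(F)cc1)<-[OH:3][B:4](O)O`. What happens here is a transmetalation from a bound boronate. The phosphine is dimethylphenylphosphine, bound through P5. In the drawn start, B4 carries O3, two hydroxyl groups and a para-fluorophenyl ring. At the start C2 is bound to B4 and already reaches the fourth site on Pd1. Pd1-C2 forms and C2-B4 breaks. Both energies and geometries stem from OrbMol v2 (a neural network potential).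

The forecaster read the start as a neutral zwitterion, with cationic palladium and a tetrahedral boronate, and judged that much of the reorganization was already done, the ring of Pd1, O3, B4 and C2 being preformed. The step was pictured as a shift of the C2-B4 electron pair onto the metal, with the ipso carbon sliding toward Pd1, B4 flattening toward trigonal and O3 staying bound as it weakened into a neutral boric acid donor. Ring strain and the loss of the boron-carbon bond were taken to set a modest barrier, which the electron-rich metal partner and the donor P5 softened only slightly, while the para fluorine slightly reduced the nucleophilicity of the ipso carbon. The reaction was thought clearly downhill, as charge separation was cancelled and a strong palladium-aryl bond formed. Part of that gain was held to be offset by the lost boron-carbon bond, by C2 sitting opposite the strong donor P5, and by boric acid as a poor ligand. The saddle was placed early to middling, with the forming bond still longer than its final value and the breaking bond only partly stretched.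

Only this step of the coupling was computed, starting from the bound boronate. At the transition state the four atoms on Pd1 pair off, C2 across from P5 and O3 across from C6. Pd1-C2 runs from 2.34 Å through 2.13 Å in the transition state to 2.04 Å, and C2-B4 is 1.64 Å in the form it leaves and 2.05 Å in the transition state. The forecast of 2.25 Å for the forming bond at the transition state was 0.12 Å too long, and for the breaking bond at the saddle point the forecast was 1.85 Å, 0.20 Å too short. B4-O3 passes from 1.55 Å in the form it leaves to 1.47 Å at the saddle point and to 1.40 Å in the form it reaches, while the total of the angles between the oxygens at B4 moves from 330° through 344° at the saddle point to 360°. The angle C2-Pd1-O3 passes from 68° through 80° in the transition state to 89°. The potential stands in for ωB97M-V/def2-TZVPD. Pd1-C6 goes from 1.99 Å in the form it leaves to 1.99 Å at the saddle point and to 1.98 Å in the form it reaches. The measure is gas-phase electronic energy, from the first minimum, unless noted. The step requires a climb of 13.4 kcal/mol in electronic energy to the saddle point. The path started from one starting conformer. The guess for the barrier in electronic energy, 11.0 kcal/mol, turned out 2.4 kcal/mol too low. The same saddle point carries a free energy barrier of 11.8 kcal/mol at 298 K (low modes treated after Grimme). The second minimum sits 1.1 kcal/mol above the first in electronic energy, with a return barrier of 12.3 kcal/mol in electronic energy. In free energy at 298 K the end lies at -0.5 kcal/mol against the start. The guess of -14.0 kcal/mol for end minus start in electronic energy was 15.1 kcal/mol too low.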